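Which bonds have to be made and broken in `C1CC1[N+:5](=[CH2:8])[O-:3].C[C:6](C(F)F)=[O:2]>>C[C@@:6]1(C(F)F)[O:3][N:5](C2CC2)[CH2:8][O:2]1`?

As drawn, from left to right, this step is a 1,3-dipolar cycloaddition of a nitrone to a carbonyl group.

Two bonds form, C8-O2 and O3-C6, and two bonds drawn double each give up one bond: C8-N5 drops to a single bond, and O2-C6 drops to a single bond. The left side holds two molecules. The nitrone `[CH2:8]=[N+:5]([O-:3])C1CC1` has its methylene end, C8, doubly bonded to N5; N5 bears a formal positive charge and a cyclopropyl group, and O3, attached to N5, bears a formal negative charge. The ketone `C[C:6](=[O:2])C(F)F` has its carbonyl carbon, C6, doubly bonded to O2, and C6 bears a methyl group and a difluoromethyl group. The right side holds one molecule, the neutral product `C[C@:6]1(C(F)F)[O:2][CH2:8][N:5](C2CC2)[O:3]1`, with a five-membered ring. The nitrone supplies the ring atoms C8, N5 and O3, with C8 and O3 as the two ends of that chain; the ketone supplies the ring atoms C6 and O2. The formal charges on N5 and O3 are gone in the product. C6 there carries four different groups, the methyl group, the difluoromethyl group, O2 and O3, and it is a stereocentre drawn in one configuration.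

Energies, geometries and harmonic frequencies alike come from B3LYP-D3(BJ)/def2-SVP, gas phase; the two reaction energies told here are taken between the separate, relaxed molecules of the two sides, as the product side's energy less the reactant side's; in this class two molecules become one. This step's reaction energy is -20.6 kcal/mol in electronic energy and -16.6 kcal/mol with zero-point energy: a correction of +4.0 kcal/mol. Every vibration keeps some energy even at absolute zero, its zero-point energy; one molecule made from two has more vibrations than the two had together. Across all classes, over 22,029 computed steps in which two molecules become one (none larger than 28 non-hydrogen atoms), the correction has a median of +4.5 kcal/mol, and four in five lie between +3.4 kcal/mol and +5.6 kcal/mol; a step of an unknown class can go by this: add 4.5 kcal/mol to its electronic reaction energy, give or take 1.1 kcal/mol. That margin comes from the classes counted, most of them cycloadditions, and holds less often outside them. +3.9 kcal/mol is the median correction of 36 counted steps of this one class; four in five of them lie from +3.4 kcal/mol to +4.5 kcal/mol; this step lies inside that range. The finer rule puts the reaction energy with zero-point energy of a further step of the class at its electronic reaction energy plus 3.9 kcal/mol, margin 0.6 kcal/mol, that range's farthest reach from its median; it is the correction's spread that the margin measures: how accurate the reaction energy is at this level is another matter. Here the rule by the count of molecules yields -16.1 kcal/mol and the calculation -16.6 kcal/mol: a gap of 0.5 kcal/mol, inside that rule's margin of 1.1 kcal/mol. With the class known, -20.6 kcal/mol plus 3.9 kcal/mol comes to -16.7 kcal/mol, which leaves 0.1 kcal/mol to the computed -16.6 kcal/mol, inside the class's margin of 0.6 kcal/mol; the nearer estimate is the class's.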